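`c1ccc(Oc2cc[c:4]3c(c2)[c:6]([C:8](=[O:1])[O-:3])[n:7][o:10]3)cc1`

The carboxylate group stands on C6 through C8, with O1 and O3 on C8 and the formal negative charge on O3. C6 is also bonded to N7, N7 to O10, and O10 to C4 of the benzene ring, which carries a phenoxy group. The reaction as drawn is `c1ccc(Oc2cc[c:4]3c(c2)[c:6]([C:8](=[O:1])[O-:3])[n:7][o:10]3)cc1>>[O:1]=[C:8]=[O:3].c1ccc(Oc2cc[c:4]([O-:10])c([C:6]#[N:7])c2)cc1`. As drawn, from left to right, this step is a Kemp decarboxylation, in which a 1,2-benzisoxazole-3-carboxylate loses carbon dioxide as the N-O bond breaks, drawn as one step.

Which bonds have to go? C8-C6 breaks, and N7-O10 breaks. On the product side C6 and N7 belong to a cyano group, O10 stands on C4 with the negative charge, and C8 has left with O1 and O3 as carbon dioxide. How high is the saddle point on the way there?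

Here the level is ωB97M-V/def2-TZVP//B3LYP-D3(BJ)/ma-def2-SVP (with p functions on hydrogen) in a conductor-like polarizable continuum model of acetonitrile, energies are told in electronic energy and a barrier is measured from the reactant at its lowest located minimum, save where something else is named; the geometries were optimised in that medium too. On that footing the step has a barrier that comes to 28.9 kcal/mol in electronic energy above the reactant at its lowest located minimum at ωB97M-V/def2-TZVP//B3LYP-D3(BJ)/ma-def2-SVP (with p functions on hydrogen) in a conductor-like polarizable continuum model of acetonitrile.

What happens to this figure once vibrations enter the count? Zero-point energy is the vibrational energy that a molecule keeps even at absolute zero. The step then has a barrier that comes to 26.0 kcal/mol in electronic energy with zero-point energy above the reactant at its lowest located minimum at ωB97M-V/def2-TZVP//B3LYP-D3(BJ)/ma-def2-SVP (with p functions on hydrogen) in a conductor-like polarizable continuum model of acetonitrile. At B3LYP-D3(BJ)/ma-def2-SVP (with p functions on hydrogen) in a conductor-like polarizable continuum model of acetonitrile, electronic energy with zero-point energy in place of electronic energy lowers the barrier, counted from the reactant at its lowest located minimum, by 2.9 kcal/mol.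

And with enthalpy? The step has a barrier that comes to 26.5 kcal/mol in enthalpy above the reactant at its lowest located minimum at ωB97M-V/def2-TZVP//B3LYP-D3(BJ)/ma-def2-SVP (with p functions on hydrogen) in a conductor-like polarizable continuum model of acetonitrile.

What does free energy make of the saddle point? The harmonic treatment gives the step a barrier that comes to 26.4 kcal/mol in free energy (harmonic, 1 atm) above the reactant at its lowest located minimum at ωB97M-V/def2-TZVP//B3LYP-D3(BJ)/ma-def2-SVP (with p functions on hydrogen) in a conductor-like polarizable continuum model of acetonitrile. Once the low modes are handled separately, the step has a barrier that comes to 26.1 kcal/mol in free energy (low modes after Grimme, 1 atm) above the reactant at its lowest located minimum at ωB97M-V/def2-TZVP//B3LYP-D3(BJ)/ma-def2-SVP (with p functions on hydrogen) in a conductor-like polarizable continuum model of acetonitrile.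

And the standard state? For the harmonic treatment, the step has a barrier that comes to 26.4 kcal/mol in free energy (harmonic, 1 M) above the reactant at its lowest located minimum at ωB97M-V/def2-TZVP//B3LYP-D3(BJ)/ma-def2-SVP (with p functions on hydrogen) in a conductor-like polarizable continuum model of acetonitrile. For the treatment of the low modes, it has a barrier that comes to 26.1 kcal/mol in free energy (low modes after Grimme, 1 M) above the reactant at its lowest located minimum at ωB97M-V/def2-TZVP//B3LYP-D3(BJ)/ma-def2-SVP (with p functions on hydrogen) in a conductor-like polarizable continuum model of acetonitrile.

From where else can the count start? One molecule reacts here, and the path has a reactant end with a minimum of its own. The step has a barrier that comes to 28.8 kcal/mol in electronic energy above the minimum at the reactant end of the path at ωB97M-V/def2-TZVP//B3LYP-D3(BJ)/ma-def2-SVP (with p functions on hydrogen) in a conductor-like polarizable continuum model of acetonitrile.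

Where does the step lead? The path has a -24.0 kcal/mol reaction energy in electronic energy between the minima at the two ends of the path at ωB97M-V/def2-TZVP//B3LYP-D3(BJ)/ma-def2-SVP (with p functions on hydrogen) in a conductor-like polarizable continuum model of acetonitrile. The path shows a -22.8 kcal/mol reaction energy in electronic energy between the minima at the two ends of the path at B3LYP-D3(BJ)/ma-def2-SVP (with p functions on hydrogen) in a conductor-like polarizable continuum model of acetonitrile.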